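`C[C:8](C)=[O+:5][O-:7].C[OH:1]>>C[C:8](C)([O:5][OH:7])[O:1]C`

`O=CC[C:8](CC=O)=[O+:5][O-:7].C[OH:1]>>C[O:1][C:8](CC=O)(CC=O)[O:5][OH:7]`

Taken from left to right as drawn, the one reaction is an addition of the O-H bond of a single water or alcohol molecule across a carbonyl oxide, computed in the gas phase and so is the other.

What stays the same in both reactions is the alcohol and the reacting core. On the left-hand side, methanol brings O1 with H1 on it, and the carbonyl oxide has C8 double-bonded to O5, with O5 formally positive and O7, bonded to O5, formally negative. The right-hand side of each reaction is one molecule: C8 holds O1 and O5 as single-bonded oxygens, and O7 ends the peroxide chain with the former H1 on it. The new bonds are C8-O1 and O7-H1. O1-H1 is lost, C8-O5 drops to a single bond, and both formal charges are gone.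

The hydrogen member has two methyl groups on C8 on both sides of the arrow. In the formyl member, one hydrogen of each of those methyl groups is replaced by a formyl group, giving two formyl groups in all. Each formyl group sits on the carbon next to C8, with one methylene carbon between the formyl carbon and C8. That placing is the same on the left-hand side and the right-hand side.

Which member has the lower, that is the more negative, reaction energy is said only for differences above 1.0 kcal/mol; the reaction energies compared come from the single level B3LYP-D3(BJ)/def2-SVP, for the gas phase; the structures of reactants and products were optimised once, at B3LYP-D3(BJ)/def2-SVP, and their harmonic frequencies come from that level too; for both members the reaction energy is taken between the separate, relaxed molecules of the two sides, right-hand side less left-hand side; the conditions behind a free energy are an ideal gas at 1 atm for each molecule, and 298.15 K; where two molecules become one, the free motion of two is traded for vibration in one, and the entropy so lost puts the reaction energy in free energy above the electronic one. In electronic energy, -43.7 kcal/mol is computed as the reaction energy of the hydrogen member, -45.5 kcal/mol as that of the formyl member; the formyl member's reaction energy is the lower of the two, by 1.8 kcal/mol. In free energy the reaction energy of the hydrogen member is -28.1 kcal/mol and that of the formyl member -28.9 kcal/mol; with a difference of 0.8 kcal/mol no lower member is named. The difference, the formyl member's reaction energy less the hydrogen member's, is itself a reaction energy: that of a formal exchange, the formyl member's reaction run forwards and the hydrogen member's run backwards. As the kind of energy changes, the hydrogen member's reaction energy shifts by +15.6 kcal/mol, the formyl member's by +16.6 kcal/mol; with its sign, the difference is -1.8 kcal/mol before and -0.8 kcal/mol after the change, 1.0 kcal/mol apart. For this class the count runs over 132 pairs, which draw on 95 reactions: this change of the kind of energy shifts a reaction energy by 15.4 kcal/mol and the difference within a pair by 0.7 kcal/mol, median sizes; in eight pairs out of ten the difference changes by at most 1.6 kcal/mol; a lower member is named in electronic energy in 87 pairs; in free energy that member stays lower in 79, gives way in 1, and the call is too close in 7; this pair is part of that count. Given a further pair from this class, the difference in electronic energy serves as the estimate in free energy, to within 1.6 kcal/mol eight times out of ten; of the 87 ranked pairs the ranking survives in 79; for a single reaction energy the median shift is 15.4 kcal/mol, two times the difference's 0.7 kcal/mol or more; whether the harmonic treatment is right in itself, these counts do not say. In this pair the difference changes by 1.0 kcal/mol, within the rule's 1.6 kcal/mol; in electronic energy the lower reaction energy belongs to the formyl member; in free energy the call is too close.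

How often such an estimate holds was counted on some computed cases of the class; for further cases it may hold less often.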